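`CCC[C:3]#[N+:9][S-:5].CCOC(=O)[C:1]#[CH:2]`

As drawn, the reacting carbon C3 of `CCC[C:3]#[N+:9][S-:5]` carries an unbranched propyl group, and the reacting carbon C1 of `CCOC(=O)[C:1]#[CH:2]` carries an ethyl ester group, joined through its carbonyl carbon. C2, the other carbon of the triple bond in the ester, carries one hydrogen and no other group. S5 and N9 carry no substituent at all.

The propyl compound holds a chain of three reacting atoms. C3 is triple-bonded to N9, N9 bears a formal positive charge, and S5, at the other end of the chain, bears a formal negative charge. The ester, `C#CC(=O)OCC`, is the ethyl ester of propiolic acid, with its carbon-carbon triple bond at the end of the molecule.

The reaction joins the two ends of the three-atom chain to the two carbons of the triple bond. The new bond C3-C1 forms between the propyl-bearing carbon and the ester-bearing carbon, and the new bond S5-C2 forms between the sulfur and the hydrogen-bearing carbon. No atom leaves: every atom of the two reactants is present in the product. In the same step C3-N9 and C1-C2, each drawn as a triple bond in its reactant, drop in bond order and remain as ring bonds. The product as drawn carries no formal charges.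

The product, `CCC[c:3]1[n:9][s:5][cH:2][c:1]1C(=O)OCC`, is an isothiazole, a five-membered ring holding one sulfur, one nitrogen and three carbons, with the sulfur and the nitrogen bonded to each other. Going round the ring from N9, the atoms are C3, C1, C2 and S5, which closes back on N9. The propyl group stays on C3, next to N9. The ethyl ester group stays on C1, the ring carbon between C3 and C2, so the two substituents stand on adjacent ring carbons. The hydrogen stays on C2, which is bonded to S5.

As drawn, this reaction is a 1,3-dipolar cycloaddition of a nitrile sulfide to an alkyne; a card of that class is counted over 59 such reactions that we have computed ourselves, each with a path that joins its two ends; all of them are computed here along the path that bonds the substituted carbon of the alkyne to the carbon end of the dipole, and vary in the group on the nitrile sulfide's carbon and in the group on the triple bond. The level is ωB97M-V/def2-TZVP//B3LYP-D3(BJ)/def2-SVP in the gas phase, the energies are electronic, and a barrier counts from the separated molecules. Eight of ten barriers of the card lie between 5.0 kcal/mol and 13.3 kcal/mol; the median is 6.8 kcal/mol. With each member left out in turn, the median of the others misses its barrier by 3.2 kcal/mol on the mean and comes within two kcal/mol for 37% of them. For this reaction the estimate, the median of the other members, is 7.2 kcal/mol. Its calculated barrier is 4.9 kcal/mol. This barrier lies at the lower edge of the span in which eight of ten of the card's barriers lie. The estimate came out 2.3 kcal/mol too high, a miss smaller than the card's mean error of 3.2 kcal/mol. At the saddle point, for C3-C1 eight of ten of the card's reactions have 2.31 Å to 2.45 Å, the card estimates 2.40 Å, and the calculation gives 2.40 Å; for S5-C2 eight of ten of the card's reactions have 2.55 Å to 2.75 Å, the card estimates 2.65 Å, and the calculation gives 2.58 Å. As judged by how far its bonds have changed, the saddle point is early.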